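We have two bonds to make in `CC[N+:3](=[CH2:5])[O-:4].CO[CH:1]=[CH2:2]>>CC[N:3]1[CH2:5][C@H:1](OC)[CH2:2][O:4]1`: C5-C1 and O4-C2. Nothing has to break outright, but C5-N3 drops to a single bond, and so does C1-C2. Look at what each atom carries on the board. The methoxy group stands on C1, C2 is the methylene end of the alkene, and the ethyl group stays on N3. The drawn product is a five-membered ring of N3, C5, C1, C2 and O4.

The step drawn here, read from left to right, is a 1,3-dipolar cycloaddition of a nitrone to an alkene.

At the saddle point the reacting atoms form a ring of five atoms, and the arrangement is endo. We take that saddle point and the minima on both sides as optimised at B3LYP-D3(BJ)/def2-SVP, and every other level on our board is a single point on those geometries. So we have two questions to put. How high is the barrier at each level? And how far does each level stand from the geometry's own?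

Before we write down any energy, we agree on one convention: unless the sentence names something else, read every energy as electronic energy at B3LYP-D3(BJ)/def2-SVP in the gas phase and every barrier as measured from the separated molecules.

We start with the level of the geometries, where the calculation finds a 14.9 kcal/mol barrier in electronic energy above the separated molecules at B3LYP-D3(BJ)/def2-SVP in the gas phase. The next line on the board holds a 21.4 kcal/mol barrier in electronic energy above the separated molecules at B3LYP/def2-SVP//B3LYP-D3(BJ)/def2-SVP in the gas phase. Swapping the basis set brings us to a 14.2 kcal/mol barrier in electronic energy above the separated molecules at B3LYP-D3(BJ)/6-31G(d)//B3LYP-D3(BJ)/def2-SVP in the gas phase. Below that we write an 18.9 kcal/mol barrier in electronic energy above the separated molecules at M06-2X/6-311+G(d,p)//B3LYP-D3(BJ)/def2-SVP in the gas phase. The last two lines share one functional, and the first of them carries a 13.6 kcal/mol barrier in electronic energy above the separated molecules at PBE0-D3(BJ)/def2-SVP//B3LYP-D3(BJ)/def2-SVP in the gas phase. The second of them carries a 17.7 kcal/mol barrier in electronic energy above the separated molecules at PBE0-D3(BJ)/def2-TZVP//B3LYP-D3(BJ)/def2-SVP in the gas phase.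

Now the other end of the path: what separates the two sides of the step? For the geometry's own level we note a reaction energy that comes to -25.8 kcal/mol in electronic energy between the separate, relaxed molecules of the two sides at B3LYP-D3(BJ)/def2-SVP in the gas phase. Beside it goes a reaction energy that comes to -20.3 kcal/mol in electronic energy between the separate, relaxed molecules of the two sides at B3LYP/def2-SVP//B3LYP-D3(BJ)/def2-SVP in the gas phase. Then we add a reaction energy that comes to -28.5 kcal/mol in electronic energy between the separate, relaxed molecules of the two sides at B3LYP-D3(BJ)/6-31G(d)//B3LYP-D3(BJ)/def2-SVP in the gas phase. The next entry is a reaction energy that comes to -30.2 kcal/mol in electronic energy between the separate, relaxed molecules of the two sides at M06-2X/6-311+G(d,p)//B3LYP-D3(BJ)/def2-SVP in the gas phase. The last pair opens with a reaction energy that comes to -32.7 kcal/mol in electronic energy between the separate, relaxed molecules of the two sides at PBE0-D3(BJ)/def2-SVP//B3LYP-D3(BJ)/def2-SVP in the gas phase. It closes with a reaction energy that comes to -27.9 kcal/mol in electronic energy between the separate, relaxed molecules of the two sides at PBE0-D3(BJ)/def2-TZVP//B3LYP-D3(BJ)/def2-SVP in the gas phase.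

Back to the barrier, and to our second question, taking the lines in the same order. We begin with the dispersion term on its own.

At B3LYP-D3(BJ)/def2-SVP, in electronic energy, the D3(BJ) dispersion term lowers the barrier, counted from the separated molecules, by 6.5 kcal/mol.

We turn to the basis set next. Set against B3LYP-D3(BJ)/def2-SVP, B3LYP-D3(BJ)/6-31G(d)//B3LYP-D3(BJ)/def2-SVP moves the barrier, counted from the separated molecules, by 0.7 kcal/mol: the two values count as about the same; both barriers are in electronic energy in the gas phase.

The following line is our third entry. Set against B3LYP-D3(BJ)/def2-SVP, M06-2X/6-311+G(d,p)//B3LYP-D3(BJ)/def2-SVP raises the barrier, counted from the separated molecules, by 4.0 kcal/mol; both barriers are in electronic energy in the gas phase.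

That leaves the final pair, and we read them one at a time. Set against B3LYP-D3(BJ)/def2-SVP, PBE0-D3(BJ)/def2-SVP//B3LYP-D3(BJ)/def2-SVP lowers the barrier, counted from the separated molecules, by 1.3 kcal/mol; both barriers are in electronic energy in the gas phase.

Finally, set against B3LYP-D3(BJ)/def2-SVP, PBE0-D3(BJ)/def2-TZVP//B3LYP-D3(BJ)/def2-SVP raises the barrier, counted from the separated molecules, by 2.8 kcal/mol; both barriers are in electronic energy in the gas phase.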